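Question: for the step `N(c1c(cc(c[c:8]1)S(=O)(=O)N1CCCC1)N)(C(=O)c1cc(C(F)(F)F)nn1C)C[CH:9]=[CH2:6]>>n1(nc(cc1C(=O)N1c2c(cc(S(=O)(=O)N3CCCC3)c[c:8]2[C@@H:9]([CH2:6])C1)N)C(F)(F)F)C`, which bonds change, what does the transition state look like, and how high is the climb?

Answer: C9-C8 is the new bond, and C6-C9 becomes single; no bond breaks. In the reactant, C8 is the radical carbon of the benzene ring, and C9 and C6 are the two alkene carbons of the allyl group on the amide nitrogen. C9 is the inner alkene carbon, joined to the methylene next to that nitrogen, and C6 is the terminal methylene. One ring neighbour of C8 bears the amide nitrogen, and the other bears hydrogen. The amino and sulfonamide groups sit on the same ring, each on a carbon that has no bond to C8. The acyl group on the nitrogen carries a methylated pyrazole ring with a trifluoromethyl group. In the product, C6 carries the unpaired electron as a methylene radical.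

The drawing shows an attack of an aryl radical on an allyl group that makes a five-membered ring.

What does the saddle point look like: how far apart are C9 and C8? The computation shows C9-C8 at 2.30 Å at the transition state, against a C9-C8 distance of 1.53 Å at the product end of the path. And the alkene bond? It shows a C6-C9 separation of 1.32 Å at the start of the path, a C6-C9 distance of 1.35 Å in the transition state and a C6-C9 distance of 1.49 Å at the path's product end.

How high is the climb? For the energies, gas-phase free energy (1 atm, 298 K, Grimme's treatment of low modes) is meant, counted from the reactant-side minimum. Behind coordinates and energies stands the neural network potential OrbMol v2. This closure has a barrier that comes to 6.1 kcal/mol. The barrier comes from a single starting conformer.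

Where does the step finish? It comes out with a reaction energy of -29.9 kcal/mol from one end of the path to the other. The potential imitates ωB97M-V in def2-TZVPD.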